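Question: the ether `O=[N+]([O-])/[CH:8]=[CH:1]/[CH2:4][O:5][CH:9]=[CH2:6]` can rearrange through a six-membered cyclic transition state of boat or of chair shape; which of the two computed paths has which barrier, and what sets their transition states apart?

Read the groups off the structure as drawn. A nitro group sits on C8, which is doubly bonded to C1 with the trans arrangement. C1 carries the methylene carbon C4, and C4 is bonded to the ether oxygen O5. On the other side of O5 stands a vinyl group, C9 doubly bonded to the terminal methylene C6. The six atoms O5, C4, C1, C8, C6 and C9 make up the ring of the transition state. Both paths change the same bonds. C6-C8 forms. O5-C4 breaks. C9-O5 rises to a double bond, which gives the aldehyde, and C4-C1 rises to a double bond, which gives the new vinyl group. C6-C9 drops to a single bond, and C1-C8 drops to a single bond. C8 becomes a stereocentre that bears the nitro group. The boat path leads to `[CH2:4]=[CH:1][C@@H:8]([CH2:6][CH:9]=[O:5])[N+](=O)[O-]` and the chair path to `[CH2:4]=[CH:1][C@H:8]([CH2:6][CH:9]=[O:5])[N+](=O)[O-]`, two products that are mirror images; the hand drawn is arbitrary, since each path gives both enantiomers from this achiral ether.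

What would one expect from the structures? The forecaster reasoned that the nitro group would polarise the forming bond alike on both paths, so that it should favour neither ring shape. The forecaster pictured the two three-atom fragments as staggered in the chair and as eclipsed in the boat, where the partial bonds should be less well aligned. The forecaster thought that nothing in the open chain would force the boat or burden the chair. The forecaster expected that the chair path would have the lower barrier, with a gap that should be of the size common for open-chain cases.

For what comes next, energies are given in electronic energy at ωB97M-V/def2-TZVP//B3LYP-D3(BJ)/def2-SVP in the gas phase, unless something else is named, and a barrier is counted from the reactant at its lowest located minimum. On the ordering of the two barriers, the blind forecast that the chair path would have the lower barrier holds: the barrier in electronic energy above the reactant at its lowest located minimum at ωB97M-V/def2-TZVP//B3LYP-D3(BJ)/def2-SVP in the gas phase on the boat path, 40.3 kcal/mol, is higher than that on the chair path, 35.5 kcal/mol. As to the distance between them, the blind forecast of 4.5 kcal/mol for the gap by which the chair path would lie below the other, both barriers taken in electronic energy above the reactant at its lowest located minimum at ωB97M-V/def2-TZVP//B3LYP-D3(BJ)/def2-SVP in the gas phase, came out 0.3 kcal/mol too small, which counts as a hit.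

Now each path to its saddle point, the boat to begin with. Its optimised structure has 2.38 Å for C6-C8 and 1.96 Å for O5-C4 at the boat transition state. To judge how far each bond has come a measure is needed: the bond orders are of Wiberg's kind, in the IAO basis, at B3LYP-D3(BJ)/def2-SVP. By that measure, O5-C4 is further along than C6-C8 at the boat transition state. The chair saddle point shows 2.32 Å for C6-C8 and 1.92 Å for O5-C4 at the chair transition state, and here too O5-C4 is further along than C6-C8 at the chair transition state. On where the saddle points lie along the way, the transition state is central in both paths. Set side by side, the two paths are about the same in the share of its change in bond order that C6-C8 has made and the share of its change in bond order that O5-C4 has made, all at the transition state.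

The verdict from the common zero: the barrier in electronic energy above the reactant at its lowest located minimum at ωB97M-V/def2-TZVP//B3LYP-D3(BJ)/def2-SVP in the gas phase of the boat path lies 4.8 kcal/mol above that of the chair path, and the chair path is favoured over the boat path, of the paths computed. The products are the next thing to check, and the calculation finds that the reaction energy in electronic energy between the separate, relaxed molecules of the two sides at ωB97M-V/def2-TZVP//B3LYP-D3(BJ)/def2-SVP in the gas phase on the chair path, -17.1 kcal/mol, and that on the boat path, -17.1 kcal/mol, are about the same.

That leaves the lengths of the two partial bonds. For the forming bond, C6-C8 at the chair transition state, 2.32 Å, is shorter than that bond at the boat transition state, 2.38 Å. For the breaking bond, O5-C4 at the boat transition state, 1.96 Å, is longer than that bond at the chair transition state, 1.92 Å. Which C6-C8 distance goes with which barrier?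

In this pair the lower barrier in electronic energy above the reactant at its lowest located minimum at ωB97M-V/def2-TZVP//B3LYP-D3(BJ)/def2-SVP in the gas phase goes with the shorter C6-C8 distance at the transition state.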